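`C=C[C:3]#[N+:4][O-:9].COc1ccc(S(=O)(=O)[C:1]#[N:8])cc1`

C3-N8 and O9-C1 are the two bonds to be made in `C=C[C:3]#[N+:4][O-:9].COc1ccc(S(=O)(=O)[C:1]#[N:8])cc1>>C=C[c:3]1[n:4][o:9][c:1](S(=O)(=O)c2ccc(OC)cc2)[n:8]1`. As drawn, from left to right, this step is a 1,3-dipolar cycloaddition of a nitrile oxide to a cyano group. The left side holds two separate molecules. One of them, `C=C[C:3]#[N+:4][O-:9]`, is an open chain: a vinyl group stands on C3, C3 is triply bonded to N4, and N4 is bonded to the terminal O9. N4 carries a formal positive charge and O9 a formal negative charge. The other, `COc1ccc(S(=O)(=O)[C:1]#[N:8])cc1`, is a sulfonyl cyanide: C1 is triply bonded to N8 and singly bonded to a sulfur atom. That sulfur bears two oxo oxygens and a phenyl ring, and the ring has a methoxy group para to the sulfur. The right side is the single molecule `C=C[c:3]1[n:4][o:9][c:1](S(=O)(=O)c2ccc(OC)cc2)[n:8]1`, which has a five-membered ring of two carbons, two nitrogens and one oxygen, and no formal charges. Read round that ring, the atoms run C3, N4, O9, C1, N8. In the drawing, C3-N8 and O9-C1 are new single bonds, and no bond between labelled atoms is gone. C3-N4 and N8-C1, each triple on the left, are drawn double in the ring. The vinyl group stands on C3 and the sulfonyl group on C1, and N8 lies between these two substituted carbons. N4, O9 and N8 carry no substituent. One set of geometries, optimised at B3LYP-D3(BJ)/def2-SVP, serves both levels; a reaction energy is the difference between the separate, relaxed molecules of the two sides; the energies are electronic, in the gas phase. This step's reaction energy is -52.4 kcal/mol at B3LYP/def2-SVP and -57.6 kcal/mol at B3LYP-D3(BJ)/def2-SVP; that is a shift of -5.2 kcal/mol. For this class (67 counted steps), the shift has its median at -4.4 kcal/mol; -5.0 kcal/mol to -3.7 kcal/mol holds eight of ten; not among those counted, this step lies under that span. On a further step of the class, the reaction energy at B3LYP-D3(BJ)/def2-SVP is estimated as the one at B3LYP/def2-SVP less 4.4 kcal/mol, usually to within 0.7 kcal/mol, that span's farthest reach from its median; what the margin covers is the shift's spread among the counted steps, not the error of either level. Applied to this step, the rule turns -52.4 kcal/mol into -56.8 kcal/mol (less 4.4 kcal/mol); at B3LYP-D3(BJ)/def2-SVP the calculation gives -57.6 kcal/mol; the difference, 0.8 kcal/mol, is outside the margin; without the median shift the two values lie 5.2 kcal/mol apart.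

How often such an estimate holds was counted on some computed cases of the class; for further cases it may hold less often.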